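Notes to self on one ring closure. The forecaster could see the two drawn structures, the list of changing bonds, the method and the medium. It could see no energy, no length and no bond order from the calculation.

The drawn structures first. The reactant is `N/[C:3]([N+:2]#[C:4][O-])=[CH:1]/O`, an open chain. C3 carries an amino group, is double-bonded to C1 and is single-bonded to N2. C1 carries a hydroxyl group and one hydrogen. N2 is attached to C4, and C4 ends in an oxygen. The product is `N[C:3]1=[N:2][C:4](=O)[CH:1]1O`, a ring of four atoms made of C1, C3, N2 and C4. C1-C4 forms, and that is the only new bond. C3-C1 drops to a single bond. C3-N2 rises to a double bond, and N2-C4 drops from the drawn triple bond to a single bond. In the product C4 is a carbonyl carbon and C1 is a saturated ring carbon that keeps its hydroxyl group.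

Now the forecast. The forecaster reasoned that the amino and hydroxyl groups push electron density toward C1, so that C1 should attack C4 without severe electronic demand, but it was mistaken about the hydroxyl group, which sits on C1 and pushes π density toward C3. The forecaster argued that geometry would work against the closure, since the two carbons were thought to start apart across a nearly linear unit that would have to bend strongly. It reasoned that the cost of the small ring would already be felt at the saddle point, and on that reasoning it guessed its barrier. The forecaster thought that much bending should come before the new bond pays anything back, so it expected a saddle point past the midpoint of the path. It expected a contracted C1-C4 distance there, one that should still exceed a full single bond.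

What does the calculation give? For the geometry, the saddle point has C1-C4 measuring 2.08 Å at the transition state, and the closed ring has C1-C4 measuring 1.57 Å at the product end of the path. The saddle point carries a single imaginary frequency of 576i cm-1, and the path runs in one stage.

A convention for what comes next: charges are IAO charges and bond orders are Wiberg bond orders in the IAO basis, at B3LYP-D3(BJ)/def2-SVP. At the saddle point the calculation gives a bond order of 0.39 for C1-C4 at the transition state and a bond order of 1.43 for N2-C4. The other two ring bonds show a bond order of 1.20 for C3-C1 and a bond order of 1.20 for C3-N2. On how far the new bond has come, C1-C4 has made 42% of its change in bond order. For the charges on the two carbons that join, the open chain has a charge of -0.07 e on C1 at the reactant end of the path and a charge of 0.53 e on C4. The saddle point has a charge of -0.15 e on C1 at the transition state and a charge of 0.48 e on C4.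

Then the energies, with the convention stated once: unless something else is named, an energy here is an electronic energy at ωB97M-V/def2-TZVP on geometries from B3LYP-D3(BJ)/def2-SVP in the gas phase, and a barrier is counted from the minimum at the reactant end of the path. The calculation gives a 34.6 kcal/mol barrier in electronic energy above the minimum at the reactant end of the path at ωB97M-V/def2-TZVP//B3LYP-D3(BJ)/def2-SVP in the gas phase. For the whole step it gives a reaction energy of 1.9 kcal/mol in electronic energy between the minima at the two ends of the path at ωB97M-V/def2-TZVP//B3LYP-D3(BJ)/def2-SVP in the gas phase.

Verdicts, item by item. On the height of the climb: the blind forecast of 29.0 kcal/mol for the barrier in electronic energy above the minimum at the reactant end of the path at ωB97M-V/def2-TZVP//B3LYP-D3(BJ)/def2-SVP in the gas phase came out 5.6 kcal/mol too low. On where the saddle point lies along the path: the blind forecast that the transition state would be late does not hold: the saddle point is central. On the length of the new bond: the blind forecast of 2.05 Å for C1-C4 at the transition state came out 0.03 Å too short, which counts as a hit.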